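`Cl[c:6]1o[cH:3][cH:1][cH:2]1.c1csc([CH:4]=[O:9])c1`

I start with the ring of reacting atoms at the saddle point. It has six members: C3, C1, C2, C6, O9, C4. Four of them come from the furan `Cl[c:6]1o[cH:3][cH:1][cH:2]1`. The other two are the aldehyde carbon and oxygen of `c1csc([CH:4]=[O:9])c1`.

I read the changes off the drawings. C3-C4 forms. C6-O9 forms. C6 is the carbon that bears the chlorine. C4 bears the thiophene ring. Inside the furan, C3-C1 drops to a single bond. C2-C6 drops to a single bond. C1-C2 rises to a double bond. C4-O9 drops to a single bond. The product is the bicycle `Cl[C@:6]12O[C@H:3]([CH:1]=[CH:2]1)[C@H:4](c1cccs1)[O:9]2`, with the furan oxygen as a bridge between C3 and C6. The approach is endo. I commit to that picture and move on.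

The saddle point and the minima on both sides were optimised at B3LYP-D3(BJ)/def2-SVP in the gas phase. Every other level here is a single point on those structures.

Now my questions. How high is the barrier at the level of the geometries? What does the dispersion term do to it? How far does the number move when I go to each of the other levels? I leave them open until the numbers come.

I need a convention before any energy: what follows is electronic energy at B3LYP-D3(BJ)/def2-SVP in the gas phase wherever nothing else is named, with each barrier counted from the separated molecules.

Shifts come before barriers. I begin with the same method, taken with and without its dispersion term: at B3LYP-D3(BJ)/def2-SVP, in electronic energy, the D3(BJ) dispersion term lowers the barrier, counted from the separated molecules, by 7.8 kcal/mol.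

Next level. For this saddle point, in electronic energy in the gas phase, the change from B3LYP-D3(BJ)/def2-SVP to M06-2X/6-311+G(d,p)//B3LYP-D3(BJ)/def2-SVP moves the barrier, counted from the separated molecules, by 0.0 kcal/mol, which counts as about the same.

One level is left. Here, in electronic energy in the gas phase, the change from B3LYP-D3(BJ)/def2-SVP to ωB97M-V/def2-TZVP//B3LYP-D3(BJ)/def2-SVP moves the barrier, counted from the separated molecules, by 0.2 kcal/mol, which counts as about the same.

Now the barriers themselves. I keep the order of levels as above. At the geometry's own level the step has a 25.4 kcal/mol barrier in electronic energy above the separated molecules at B3LYP-D3(BJ)/def2-SVP in the gas phase.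

With the dispersion term left out, the computed value is a 33.3 kcal/mol barrier in electronic energy above the separated molecules at B3LYP/def2-SVP//B3LYP-D3(BJ)/def2-SVP in the gas phase.

The next single point yields a 25.4 kcal/mol barrier in electronic energy above the separated molecules at M06-2X/6-311+G(d,p)//B3LYP-D3(BJ)/def2-SVP in the gas phase.

The remaining single point comes out as a 25.7 kcal/mol barrier in electronic energy above the separated molecules at ωB97M-V/def2-TZVP//B3LYP-D3(BJ)/def2-SVP in the gas phase.

The reaction energies get a paragraph of their own. Where does the bicycle stand against the two separate molecules? The level of the geometries finds a 9.1 kcal/mol reaction energy in electronic energy between the separate, relaxed molecules of the two sides at B3LYP-D3(BJ)/def2-SVP in the gas phase. Then comes a 17.3 kcal/mol reaction energy in electronic energy between the separate, relaxed molecules of the two sides at B3LYP/def2-SVP//B3LYP-D3(BJ)/def2-SVP in the gas phase. Then I note a 3.8 kcal/mol reaction energy in electronic energy between the separate, relaxed molecules of the two sides at M06-2X/6-311+G(d,p)//B3LYP-D3(BJ)/def2-SVP in the gas phase. I close the set with a 3.1 kcal/mol reaction energy in electronic energy between the separate, relaxed molecules of the two sides at ωB97M-V/def2-TZVP//B3LYP-D3(BJ)/def2-SVP in the gas phase.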